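`CC(C)(C)/[CH:8]=[CH:7]/[CH2:4][N:2]=[N+:3]=[N-:6]`

A tert-butyl group sits on C8 and a hydrogen on C7, the two alkene carbons of the reactant, and next to C7 stands the methylene carbon C4, which carries the azide through N2: `CC(C)(C)/[CH:8]=[CH:7]/[CH2:4][N:2]=[N+:3]=[N-:6]>>CC(C)(C)[C@@H:8]([CH:7]=[CH2:4])[N:6]=[N+:3]=[N-:2]`. The step drawn here, read from left to right, is a [3,3]-sigmatropic shift of an allylic azide (Winstein rearrangement). The reactant `CC(C)(C)/[CH:8]=[CH:7]/[CH2:4][N:2]=[N+:3]=[N-:6]` is a primary allylic azide with a trans double bond between C7 and C8, and its azide chain runs from N2 through N3 to the terminal nitrogen N6. Between the two drawings, N6-C8 forms and N2-C4 breaks. In the carbon chain, C4-C7 rises to a double bond and C7-C8 drops to a single bond. The product `[CH2:4]=[CH:7][C@@H:8]([N:6]=[N+:3]=[N-:2])C(C)(C)C` is a secondary allylic azide: C8 now bears N6, the tert-butyl group, C7 and a hydrogen, and is drawn as a defined stereocentre; C4 is now the methylene end of a vinyl group, and N2 is the terminal nitrogen of the azide. Measured from the reactant at its lowest located minimum, the two barriers share one level, B3LYP-D3(BJ)/def2-SVP in the gas phase, which also gave geometries and harmonic frequencies; in this class one molecule passes through the saddle point. The energy that vibrations keep at absolute zero, the zero-point energy, differs between starting point and saddle point: that difference is added to the electronic barrier. This step's barrier: 23.5 kcal/mol in electronic energy, 22.3 kcal/mol with zero-point energy; the correction is -1.2 kcal/mol. The class is counted over 71 steps: their median correction is -1.4 kcal/mol, and four in five of them fall between -1.6 kcal/mol and -1.1 kcal/mol; the step told here lies inside that range. The rule to carry over: electronic barrier less 1.4 kcal/mol gives the barrier with zero-point energy, within 0.3 kcal/mol for at least four in five counted steps. Here: 22.1 kcal/mol with the median correction, 22.3 kcal/mol by the calculation: 0.2 kcal/mol apart, inside the margin.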